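`COC(=O)[c:1]1c(=O)o[cH:8][cH:5][cH:6]1.CS[C:7](C)=[CH2:4]`

I start with what sits on the reacting atoms. C1 carries the ester group and stands next to the ring carbonyl. C8 is bonded to the ring oxygen. C5 and C6 link C8 to C1 around the ring. C7 carries a methylthio group and a methyl group. C4 is a bare methylene end. The drawn pyrone ring has six atoms. Here is the reaction as drawn: `COC(=O)[c:1]1c(=O)o[cH:8][cH:5][cH:6]1.CS[C:7](C)=[CH2:4]>>COC(=O)[C@:1]12C(=O)O[C@H:8]([CH:5]=[CH:6]1)[C@@:7](C)(SC)[CH2:4]2`. As drawn, from left to right, this step is a Diels-Alder reaction of a 2-pyrone with an alkene. Two bonds form, C1-C4 and C8-C7. C4-C7 drops to a single bond, and so do C1-C6 and C5-C8. C6-C5 rises to a double bond.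

Now I set out what one would expect from these structures. The forecaster reasoned that the ester group and the ring carbonyl drew electron density out of the ring. It reasoned that the methylthio and methyl groups pushed density toward C4. It mistook C1 for the diene's electrophilic end, which in this pyrone is C8; on that premise C1 should accept C4, and the sulfur on C7 should hold the charge that builds there. The forecaster thought the oxygen on C8 would disfavour early bonding at that carbon. So C1-C4 should form earlier than C8-C7. The forecaster judged the charge separation too small for a discrete intermediate, so it expected a single stage. The transition state should be central. The forecaster reasoned that the groups, which it took to be well matched, would keep the barrier down, and it guessed a figure for it.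

Now the path. I fix the ground rules. Barriers are counted from the complex of the two partners; unless something else is named they are given in electronic energy, in the gas phase, at B3LYP-D3(BJ)/def2-SVP. The bond orders are of Wiberg's kind, in the IAO basis.

I check C1-C4 and C8-C7 now. At 3% of the stretch of the path in which the bonds change the electronic energy at B3LYP-D3(BJ)/def2-SVP in the gas phase is 12.5 kcal/mol above the complex of the two partners, with C1-C4 at 2.59 Å (bond order 0.06), C8-C7 at 2.66 Å (0.05).

Where does the transition state lie? The transition state comes at 49% of the stretch of the path in which the bonds change. The blind forecast that the transition state would be central holds: judged by how far the bond changes have come, the transition state is central.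

How high is the saddle? The calculation gives a barrier in electronic energy above the complex of the two partners at B3LYP-D3(BJ)/def2-SVP in the gas phase that comes to 27.3 kcal/mol. Beside it stands a barrier in electronic energy above the complex of the two partners at ωB97M-V/def2-TZVP//B3LYP-D3(BJ)/def2-SVP in the gas phase that comes to 29.8 kcal/mol. The blind forecast of 18.0 kcal/mol for the barrier in electronic energy above the complex of the two partners at B3LYP-D3(BJ)/def2-SVP in the gas phase came out 9.3 kcal/mol too low.

I turn to the shape of the path. The blind forecast that the path would run in one stage holds: the path has a single stage.

Do the two new bonds change together or one after the other? C1-C4 reaches half of its change at 54% of the stretch of the path in which the bonds change, and C8-C7 reaches half of its change at 54% of that stretch. C8-C7 and C1-C4 are about equally far along at the transition state. As to the sequence, the blind forecast that C1-C4 would change before C8-C7 along the path stays open: the calculation does not settle it.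

I go to the same two bonds at the saddle. At 49% of the stretch of the path in which the bonds change the electronic energy at B3LYP-D3(BJ)/def2-SVP in the gas phase is 27.3 kcal/mol above the complex of the two partners, with C1-C4 at 2.19 Å (bond order 0.41), C8-C7 at 2.15 Å (0.41). At 49% of that stretch the path is not yet at its end: the energy there lies 39.7 kcal/mol above the minimum at the product end of the path. The whole step comes to a reaction energy of -12.4 kcal/mol in electronic energy between the minima at the two ends of the path at B3LYP-D3(BJ)/def2-SVP in the gas phase. On the same geometries the more reliable ωB97M-V/def2-TZVP gives this step a reaction energy of -20.3 kcal/mol.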